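How does this acetylated nitrogen compound add to the chloroaryl alkyne: which ends join, and how high is the barrier each way?

Let us begin with the drawing and take the two molecules one at a time. One is `CC(=O)[N-:6][N+:7](C)=[CH2:1]`. N6 carries the acetyl group and the formal negative charge. Its neighbour N7 carries a methyl group and the formal positive charge, and N7 is double-bonded to the methylene carbon C1. The other molecule is `Clc1cccc([C:2]#[CH:5])c1`. C2 carries the ring with the chlorine on it, C5 carries a hydrogen, and a triple bond joins these two carbons. So the reacting ends are C1 and N6 on one side and C2 and C5 on the other, and there are exactly two ways to pair them.

The substituted carbon at nitrogen path makes C1-C5 and N6-C2: `CC(=O)[N-:6][N+:7](C)=[CH2:1].Clc1cccc([C:2]#[CH:5])c1>>CC(=O)[N:6]1[N:7](C)[CH2:1][CH:5]=[C:2]1c1cccc(Cl)c1`. The substituted carbon at carbon path makes C1-C2 and N6-C5, and it ends at `CC(=O)[N:6]1[CH:5]=[C:2](c2cccc(Cl)c2)[CH2:1][N:7]1C`. Each product holds a five-membered ring. In both products C1-N7 drops to a single bond, and the triple bond of the alkyne is drawn as a double bond. On the substituted carbon at nitrogen path, the ring-bearing carbon ends up bonded to the acetylated N6. On the substituted carbon at carbon path, it ends up bonded to the methylene carbon C1.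

What would one expect from these structures alone? The forecaster reasoned that C1, at the positive iminium end, would be the electrophilic terminus, with N6 as the nucleophilic one. The forecaster thought that C5 would be the nucleophilic end of the alkyne. It reasoned that the aryl ring would help C2 to bear developing positive character. The forecaster argued that matching C5 with C1 would leave the aryl-bearing C2 to accept N6. It judged that the other pairing would put the leading bond on the aryl carbon and would leave positive character on C5 with nothing to stabilise it. The forecaster expected that the path forming C1-C5 and N6-C2 would have the lower barrier.

For the energies: the setting, unless another is named: electronic energy, ωB97M-V/def2-TZVP//B3LYP-D3(BJ)/def2-SVP, the gas phase, with a barrier measured from the separated molecules. On the two barriers, the blind forecast that the substituted carbon at nitrogen path would have the lower barrier does not hold: the barrier in electronic energy above the separated molecules at ωB97M-V/def2-TZVP//B3LYP-D3(BJ)/def2-SVP in the gas phase on the substituted carbon at nitrogen path, 11.9 kcal/mol, and that on the substituted carbon at carbon path, 12.7 kcal/mol, are about the same.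

Look at the gap on its own: the barrier in electronic energy above the separated molecules at ωB97M-V/def2-TZVP//B3LYP-D3(BJ)/def2-SVP in the gas phase of the substituted carbon at carbon path and that of the substituted carbon at nitrogen path lie 0.8 kcal/mol apart, which counts as about the same. The substituted carbon at nitrogen path and the substituted carbon at carbon path lie too close to name a winner.

You may ask what the two transition states look like, then. Before we look, a word on terms: by bond order is meant the Wiberg bond order in the IAO basis, by charge the IAO charge, at B3LYP-D3(BJ)/def2-SVP. Where along each path does the saddle point sit? The transition state is early in both paths.

Next question: how do the two new bonds of each path compare with each other? At the transition state of the substituted carbon at nitrogen path, N6-C2 is less advanced than C1-C5. Turning to the other path, at the transition state of the substituted carbon at carbon path, N6-C5 and C1-C2 are about equally far along. The forming bonds can also be compared through a single measure, the synchronicity: the synchronicity at the transition state of the substituted carbon at carbon path, 0.92, is larger than that at the transition state of the substituted carbon at nitrogen path, 0.61. Alongside this, the two paths are about the same in the mean share of their change in bond order that the two forming bonds have made and the charge on C1, all at the transition state.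

Now the charges, starting at the acetylated nitrogen, the atom that bonds to a different alkyne carbon on each path. There, the charge on N6 at the transition state of the substituted carbon at nitrogen path, -0.34 e, is more negative than that at the transition state of the substituted carbon at carbon path, -0.29 e. The alkyne carbons carry a charge of -0.24 e on C5 at the transition state of the substituted carbon at nitrogen path and a charge of 0.01 e on C2. The same two carbons on the other path carry a charge of -0.09 e on C2 at the transition state of the substituted carbon at carbon path and a charge of -0.16 e on C5.

What about the other end of each path, the drawn products? The reaction energy in electronic energy between the separate, relaxed molecules of the two sides at ωB97M-V/def2-TZVP//B3LYP-D3(BJ)/def2-SVP in the gas phase on the substituted carbon at nitrogen path, -62.3 kcal/mol, is higher than that on the substituted carbon at carbon path, -64.2 kcal/mol.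

Finally, a second look at the two barriers: the barrier in electronic energy above the separated molecules at B3LYP-D3(BJ)/def2-SVP in the gas phase on the substituted carbon at nitrogen path, 5.4 kcal/mol, is lower than that on the substituted carbon at carbon path, 7.6 kcal/mol.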